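State how high the barrier of the step `Cc1cccc([C:9]#[N+:4][S-:7])c1.C[C:2]#[CH:6]>>Cc1cccc(-[c:9]2[n:4][s:7][c:2](C)[cH:6]2)c1` is, and what that number depends on.

C9 carries a phenyl ring with a methyl group in the meta position, and it is bonded to N4, which is bonded to the terminal sulfur S7. In the alkyne, C2 bears the methyl group and C6 bears a hydrogen. Two bonds form: C9-C6 and S7-C2. The product as drawn holds a five-membered ring.

As drawn, from left to right, this step is a 1,3-dipolar cycloaddition of a nitrile sulfide to an alkyne.

The forecaster reasoned that the dipole is intrinsically reactive. It reasoned that the nitrogen-sulfur bond is weak and that the dipole distorts easily toward a bent transition state. From these structures one would therefore expect the addition to go readily. For the energy of the whole step, the forecaster reasoned that two pi bonds would be traded for two new single bonds. It thought that the stabilisation of the new ring should add to the gain. It judged that the weak carbon-sulfur and sulfur-nitrogen bonds would temper that gain. The instability of the dipole was thought to compensate.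

Barriers are counted from the separated molecules; unless something else is named they are given in electronic energy, in the gas phase, at ωB97M-V/def2-TZVP//B3LYP-D3(BJ)/def2-SVP. For this step the calculation finds a barrier in electronic energy above the separated molecules at ωB97M-V/def2-TZVP//B3LYP-D3(BJ)/def2-SVP in the gas phase that comes to 12.3 kcal/mol. The blind forecast of 14.0 kcal/mol for the barrier in electronic energy above the separated molecules at ωB97M-V/def2-TZVP//B3LYP-D3(BJ)/def2-SVP in the gas phase lies 1.7 kcal/mol over the calculated value and counts as a hit.

The same saddle point also carries a barrier in electronic energy above the complex of the two partners at ωB97M-V/def2-TZVP//B3LYP-D3(BJ)/def2-SVP in the gas phase that comes to 17.1 kcal/mol. The gap between the two zeros can be read at the level of the geometries as well. Counted from the complex of the two partners the barrier in electronic energy at B3LYP-D3(BJ)/def2-SVP in the gas phase is 6.0 kcal/mol higher than counted from the separated molecules. Keep basis-set superposition in mind: with a double-zeta basis, partners that sit close use each other's basis functions, so the complex and the saddle point both come out a few kcal/mol too low relative to the separated molecules.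

The next question is the level of theory, with the structures left as they are. On the geometries optimised at B3LYP-D3(BJ)/def2-SVP, the saddle point's and those of the minima on both sides, the barrier in electronic energy above the separated molecules in the gas phase comes to 8.1 kcal/mol at B3LYP-D3(BJ)/def2-SVP, 10.4 kcal/mol at B3LYP-D3(BJ)/def2-TZVP, 13.2 kcal/mol at M06-2X/6-311+G(d,p), 13.8 kcal/mol at ωB97X-D/6-311+G(d,p) and 12.3 kcal/mol at ωB97M-V/def2-TZVP. Set against the geometries' own level, in electronic energy in the gas phase, the change from B3LYP-D3(BJ)/def2-SVP to B3LYP-D3(BJ)/def2-TZVP//B3LYP-D3(BJ)/def2-SVP raises the barrier, counted from the separated molecules, by 2.4 kcal/mol. A second comparison of that kind: in electronic energy in the gas phase, the change from B3LYP-D3(BJ)/def2-SVP to M06-2X/6-311+G(d,p)//B3LYP-D3(BJ)/def2-SVP raises the barrier, counted from the separated molecules, by 5.1 kcal/mol. A third one completes the series: in electronic energy in the gas phase, the change from B3LYP-D3(BJ)/def2-SVP to ωB97X-D/6-311+G(d,p)//B3LYP-D3(BJ)/def2-SVP raises the barrier, counted from the separated molecules, by 5.7 kcal/mol.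

Continuum solvent comes last, with two solvents and two models for each. For the first solvent, going from the gas phase to a conductor-like polarizable continuum model of toluene at B3LYP-D3(BJ)/def2-SVP, in electronic energy, raises the barrier, counted from the separated molecules, by 1.4 kcal/mol, and going from the gas phase to the SMD (solvation model based on density) continuum model of toluene at B3LYP-D3(BJ)/def2-SVP, in electronic energy, raises the barrier, counted from the separated molecules, by 2.2 kcal/mol. For the second solvent, going from the gas phase to a conductor-like polarizable continuum model of acetonitrile at B3LYP-D3(BJ)/def2-SVP, in electronic energy, raises the barrier, counted from the separated molecules, by 2.7 kcal/mol, and going from the gas phase to the SMD (solvation model based on density) continuum model of acetonitrile at B3LYP-D3(BJ)/def2-SVP, in electronic energy, raises the barrier, counted from the separated molecules, by 2.9 kcal/mol.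

It remains to say where the step leads. The path shows a -79.9 kcal/mol reaction energy in electronic energy between the minima at the two ends of the path at ωB97M-V/def2-TZVP//B3LYP-D3(BJ)/def2-SVP in the gas phase. The path also shows a -72.7 kcal/mol reaction energy in electronic energy between the minima at the two ends of the path at B3LYP-D3(BJ)/def2-SVP in the gas phase. The step has a -84.8 kcal/mol reaction energy in electronic energy between the separate, relaxed molecules of the two sides at ωB97M-V/def2-TZVP//B3LYP-D3(BJ)/def2-SVP in the gas phase. The blind forecast of -65.0 kcal/mol for the reaction energy in electronic energy between the separate, relaxed molecules of the two sides at ωB97M-V/def2-TZVP//B3LYP-D3(BJ)/def2-SVP in the gas phase lies 19.8 kcal/mol over the calculated value.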